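The bonds that have to be made and broken can be read between the labelled atoms of `CC[N:4]([CH2:8][NH:6]N)[CH2:1]C>>CC[N:4]=[CH2:8].C[CH2:1][NH:6]N`. The steps of one class all share one pattern of changing bonds between the same elements; in this step a carbon-nitrogen bond forms, two carbon-nitrogen bonds break and a carbon-nitrogen single bond becomes a double bond; the members are steps that start from one molecule, taken from a public data set and computed anew. The class takes in which changing bonds share an atom and leaves out all else in a structure; in size the members go up to 10 non-hydrogen atoms.

N6-C1 has to form, C1-N4 and N6-C8 have to break, and C8-N4 rises to a double bond. The reactant `CC[N:4]([CH2:1]C)[CH2:8][NH:6]N` is a single neutral molecule, a tertiary amine at N4. N4 carries three carbon substituents: an ethyl group attached through C1, a second ethyl group that bears no label, and the methylene carbon C8. C8 is the link between N4 and N6. N6 belongs to a hydrazine unit: it bears one hydrogen and a terminal amino group. C1 is a methylene carbon with a methyl group on it. At the saddle point the reacting atoms N4, C1, N6 and C8 form a ring of four atoms. The step yields two molecules. In the imine `[CH2:8]=[N:4]CC`, the new double bond joins N4 to C8; C8 is now a terminal methylene, and the unlabelled ethyl group is the other carbon substituent on N4. In ethylhydrazine, `C[CH2:1][NH:6]N`, the new single bond joins N6 to C1, and the ethyl group that stood on N4 now stands on N6.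

Gas phase, electronic energies, barriers from the minimum at the reactant end of the path; the geometries come from B3LYP-D3(BJ)/def2-SVP. Between M06-2X/def2-TZVP and ωB97M-V/def2-TZVP this step's barrier moves by -1.4 kcal/mol: from 86.4 kcal/mol to 85.0 kcal/mol. In its class, 162 steps computed alike, the same change comes to -1.2 kcal/mol in the median and to between -1.9 kcal/mol and -0.5 kcal/mol in eight of ten: this step lies inside that span. For a next step computed alike expect the barrier at ωB97M-V/def2-TZVP within 0.7 kcal/mol of its barrier at M06-2X/def2-TZVP plus the class's median: of the steps counted, eight of ten or more bear that out. On this step itself the barrier at M06-2X/def2-TZVP lies 1.4 kcal/mol from the one at ωB97M-V/def2-TZVP; the median added brings it to 85.2 kcal/mol, 0.2 kcal/mol away: within the allowance. This step is one of the 162 steps counted.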